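Let us begin with the drawing of the phenoxy member: `c1ccc(O[C:2]([CH:3]=[C:7]=[O:6])=[O:10])cc1.C[CH:1]=[O:9]>>C[C@@H:1]1[O:10][C:2](Oc2ccccc2)=[CH:3][C:7](=[O:6])[O:9]1`. On C2 you find the phenoxy group, attached through its oxygen, and beside it the carbonyl oxygen O10. C3 links C2 to C7, and C7 carries O6. The partner is `C[CH:1]=[O:9]`, and its reacting atoms are C1 and O9. Now the second member, `[O:6]=[C:7]=[CH:3][C:2](=[O:10])c1c(F)c(F)c(F)c(F)c1F`: the chain is the same, and C2 carries a pentafluorophenyl group, attached through a ring carbon.

Where does the change sit? Directly on C2. Two bonds form, O10-C1 and C7-O9, and neither of them ends on C2. Even so, C2 is a reacting atom: C2-C3 rises to a double bond and O10-C2 drops to a single bond, while elsewhere C3-C7 and C1-O9 also drop to single bonds. The product, `C[C@H]1OC(=O)C=C(Oc2ccccc2)O1`, is a six-membered ring holding two oxygens in its ring skeleton, besides the carbonyl and phenoxy oxygens outside it.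

What does a group on C2 do to the barrier? And what does it do to each new bond at the transition state? For the energies, the level is ωB97M-V/def2-TZVP//B3LYP-D3(BJ)/def2-SVP in the gas phase and the energies are given in electronic energy, unless something else is named; a barrier is counted from the separated molecules. In the calculation, going from the phenoxy member to the pentafluorophenyl member lowers the barrier in electronic energy above the separated molecules at ωB97M-V/def2-TZVP//B3LYP-D3(BJ)/def2-SVP in the gas phase by 2.0 kcal/mol, from 3.3 kcal/mol to 1.3 kcal/mol.

Now the transition states. For what comes next, the bond orders are of Wiberg's kind, in the IAO basis and the charges are IAO charges, at B3LYP-D3(BJ)/def2-SVP. O10 is bonded to C2. The bond to ask about now is therefore O10-C1: how long is it in each member? O10-C1 at the transition state of the pentafluorophenyl member, 2.36 Å, is longer than that bond at the transition state of the phenoxy member, 2.18 Å. And C7-O9, at the other end of the chain from the group? C7-O9 at the transition state of the phenoxy member, 1.89 Å, is shorter than that bond at the transition state of the pentafluorophenyl member, 2.08 Å.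

How do the two new bonds stand inside each member? C7-O9 at the transition state of the phenoxy member, 1.89 Å, is shorter than O10-C1, 2.18 Å, and at the transition state of the phenoxy member, C7-O9 is further along than O10-C1. Turning to the other member, O10-C1 at the transition state of the pentafluorophenyl member, 2.36 Å, is longer than C7-O9, 2.08 Å. Where do these structures lie on the path? The transition state is early in both members.

What charge does O10 carry, the atom next to the group? The charge on O10 at the transition state of the pentafluorophenyl member, -0.44 e, is more positive than that at the transition state of the phenoxy member, -0.48 e. Among the other reacting atoms, the two members are about the same in the charge on C7, the charge on C1 and the charge on O9, all at the transition state.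

Where does the step end, once the ring has closed? Here the calculation finds that the reaction energy in electronic energy between the separate, relaxed molecules of the two sides at ωB97M-V/def2-TZVP//B3LYP-D3(BJ)/def2-SVP in the gas phase for the pentafluorophenyl member, -32.3 kcal/mol, is lower than that for the phenoxy member, -21.1 kcal/mol.

Does the C7-O9 distance at the transition state go along with the barrier in this pair? In this pair the lower barrier in electronic energy above the separated molecules at ωB97M-V/def2-TZVP//B3LYP-D3(BJ)/def2-SVP in the gas phase goes with the longer C7-O9 distance at the transition state.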